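Let us start with the bonds. In `F[C:6]1=[CH:4][C@H:7]2CC[C@@H:5]1[C:3]2=[O:8]` the carbonyl carbon C3 bridges C7 and C5, and two bonds have to go: C7-C3 breaks and C5-C3 breaks. What leaves is `[C-:3]#[O+:8]`, built from C3 and O8. What stays is the six-membered ring `F[C:6]1=[CH:5]CC[CH:7]=[CH:4]1`.

Now we follow the double bonds as they are drawn. In the reactant the only carbon-carbon double bond is C4-C6, with the fluorine on C6. In the ring product C4-C6 drops to a single bond. On either side of it, C7-C4 rises to a double bond, and C6-C5 rises to a double bond. Inside the departing fragment, C3-O8 is drawn double on the left of the arrow and triple on the right. So we have six bonds changing in the same step, all of them around the bridge and the fluorinated alkene.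

The two bonds to C3 are not equivalent as drawn. C5 is attached to C6, the carbon that carries fluorine, while C7 is attached to C4, which carries hydrogen. We note that and leave it; our business today is the energy.

Here are the questions for the whiteboard. How high is the barrier for pushing the bridge out? How does the energy of the two separated products stand against the reactant? And how far does the answer depend on the level we pick?

Before any number we fix our convention: unless something else is named, an energy here is an electronic energy at B3LYP-D3(BJ)/def2-SVP in the gas phase, and a barrier is counted from the reactant at its lowest located minimum. The saddle point and the minima on both sides were optimised there, and everything that comes afterwards is a single point on those geometries.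

For the extrusion itself, the calculation finds a barrier in electronic energy above the reactant at its lowest located minimum at B3LYP-D3(BJ)/def2-SVP in the gas phase that comes to 32.8 kcal/mol. Across the arrow we get a reaction energy in electronic energy between the separate, relaxed molecules of the two sides at B3LYP-D3(BJ)/def2-SVP in the gas phase that comes to 7.8 kcal/mol.

Now we go down the board, one name after another. We begin with a barrier in electronic energy above the reactant at its lowest located minimum at B3LYP/def2-SVP//B3LYP-D3(BJ)/def2-SVP in the gas phase that comes to 33.2 kcal/mol. As for the shift, set against B3LYP-D3(BJ)/def2-SVP, B3LYP/def2-SVP//B3LYP-D3(BJ)/def2-SVP moves the barrier, counted from the reactant at its lowest located minimum, by 0.4 kcal/mol, which counts as about the same, both in electronic energy in the gas phase. The products then come with a reaction energy in electronic energy between the separate, relaxed molecules of the two sides at B3LYP/def2-SVP//B3LYP-D3(BJ)/def2-SVP in the gas phase that comes to 3.9 kcal/mol.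

Next on the board is a barrier in electronic energy above the reactant at its lowest located minimum at M06-2X/6-311+G(d,p)//B3LYP-D3(BJ)/def2-SVP in the gas phase that comes to 33.6 kcal/mol. Here set against B3LYP-D3(BJ)/def2-SVP, M06-2X/6-311+G(d,p)//B3LYP-D3(BJ)/def2-SVP moves the barrier, counted from the reactant at its lowest located minimum, by 0.8 kcal/mol, which counts as about the same, both in electronic energy in the gas phase. Its companion is a reaction energy in electronic energy between the separate, relaxed molecules of the two sides at M06-2X/6-311+G(d,p)//B3LYP-D3(BJ)/def2-SVP in the gas phase that comes to 3.5 kcal/mol.

Two entries remain, and we take them in turn. With the first of them we have a barrier in electronic energy above the reactant at its lowest located minimum at ωB97X-D/def2-SVP//B3LYP-D3(BJ)/def2-SVP in the gas phase that comes to 40.5 kcal/mol, alongside a reaction energy in electronic energy between the separate, relaxed molecules of the two sides at ωB97X-D/def2-SVP//B3LYP-D3(BJ)/def2-SVP in the gas phase that comes to 11.8 kcal/mol. For this one, set against B3LYP-D3(BJ)/def2-SVP, ωB97X-D/def2-SVP//B3LYP-D3(BJ)/def2-SVP raises the barrier, counted from the reactant at its lowest located minimum, by 7.7 kcal/mol, both in electronic energy in the gas phase. With the second we write down a barrier in electronic energy above the reactant at its lowest located minimum at ωB97X-D/def2-TZVP//B3LYP-D3(BJ)/def2-SVP in the gas phase that comes to 37.8 kcal/mol, alongside a reaction energy in electronic energy between the separate, relaxed molecules of the two sides at ωB97X-D/def2-TZVP//B3LYP-D3(BJ)/def2-SVP in the gas phase that comes to 6.5 kcal/mol. And for the shift, set against B3LYP-D3(BJ)/def2-SVP, ωB97X-D/def2-TZVP//B3LYP-D3(BJ)/def2-SVP raises the barrier, counted from the reactant at its lowest located minimum, by 5.0 kcal/mol, both in electronic energy in the gas phase.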